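Across `[H]/N=[C:9]1\[O:1]C[C@@H:3]1[OH:8]>>[H]/N=[C:9](/[OH:8])[C@H:3]1C[O:1]1`, which bonds have to be made and broken? O8-C9 forms, C3-O1 forms, O1-C9 breaks and O8-C3 breaks.

What changes in this step is this: two carbon-oxygen bonds form and two carbon-oxygen bonds break; the class of this step holds steps that start from one molecule, taken from two public data sets and computed anew, that share one pattern of such changes with it. In the steps of one class the same bonds change and the same ones share an atom; the members have at most 9 non-hydrogen atoms.

What does the reactant look like as drawn? It is a neutral molecule built on a four-membered ring, whose members in turn are C9, O1, a methylene carbon and C3. C9 carries a double bond to a nitrogen atom, and that nitrogen bears one hydrogen. The three neighbours of C9 are this nitrogen, the ring oxygen O1 and C3. C3 is a stereocentre with the hydroxyl oxygen O8, one hydrogen, the methylene carbon and C9 around it.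

Which atoms take part in the exchange? Four do: the oxygens O1 and O8 and the carbons C3 and C9. O1 starts out bonded to C9 and the methylene carbon; O8 starts out bonded to C3 and its own hydrogen. At the saddle point these reacting atoms form a ring of four atoms.

What is new in the product? A three-membered ring of O1, C3 and the methylene carbon has closed. C9 stands outside it and now bears a hydroxyl group through O8, beside its double bond to nitrogen. C3 now bears O1 in place of O8.

One level throughout, B3LYP-D3(BJ)/def2-SVP, gas phase, geometries and harmonic frequencies included; in this class one molecule passes through the saddle point; each barrier is taken from the minimum at the reactant end of the path. To the electronic barrier is added the change in zero-point energy, the energy that a molecule's vibrations keep even at absolute zero. A correction of -4.3 kcal/mol leads from this step's barrier of 88.8 kcal/mol in electronic energy to 84.5 kcal/mol with zero-point energy. Counted over 127 of the class's steps, the correction has a median of -3.4 kcal/mol; the middle four fifths reach from -4.2 kcal/mol to -2.8 kcal/mol; the step told here lies under that range. Taking 3.4 kcal/mol off the electronic barrier of each of these steps gave the one with zero-point energy to within 0.8 kcal/mol in at least four cases in five: the margin to keep. The rule's answer for this step is 85.4 kcal/mol, the calculated barrier 84.5 kcal/mol; they part by 0.9 kcal/mol: outside the margin.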